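In `[n:9]1[c:8]([n:5](-[c:2]2ccc(F)cc2)c(SC(=O)CCl)n1)-[c:7]1[cH:4]c([nH]c2[c:6]1c(=[O:3])[nH]c([nH]2)=O)=O`, molecule A, a triazole ring is joined by the single bond C7-C8 to a pyridone ring, which is fused to a second six-membered ring carrying ring nitrogens and carbonyl groups. The triazole also carries a fluorophenyl ring on N5 and a chloroacetyl thioester on its remaining carbon. Both geometries and energies were computed with a neural network potential, OrbMol v2. In `[C@@H](NC(c1[n:19][n:17](-[c:16]2[cH:14]cnc3[c:18]2[cH:13]cc(c3)Cl)[c:20](-[c:11]2c(ccc[cH:12]2)OC(F)(F)F)[cH:10]1)=O)(C(=O)O)CC(C)C`, molecule B, a pyrazole ring is joined by the single bond N17-C16 to the pyridine ring of a chloroquinoline. The pyrazole also carries a trifluoromethoxyphenyl ring on C20 and an amino acid amide on its other substituted carbon. In each the step is the passage of two linked aromatic rings through a common plane. The moving parts are alike in outline: each axis joins a five-membered ring to a six-membered ring with a fused partner on one flank, and each five-membered ring has a bare nitrogen on one flank and an aryl-bearing atom on the other. They differ in the axis itself, carbon to carbon in molecule A and nitrogen to carbon in molecule B, and in the atom bearing the aryl ring. These molecules differ in more than the groups next to the axis.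

Take molecule A first. Next to the axis of molecule A, C4 bears a hydrogen, C6 belongs to a fused ring, N9 is bare and N5 bears an aryl ring. In the flat form of molecule A C6 lines up with N9, and C4 with N5. In the form it leaves the twist of one ring against the other of molecule A is about 65°, at the transition state 20°, in the form it reaches about 65°. The torsion C6-C7-C8-N5 of molecule A measures -154° in the transition state. O3 is the carbonyl oxygen on the carbon bonded to C6. Where C6 of molecule A passes N9, O3···N9 closes to 2.71 Å in the transition state. H4 is the hydrogen on C4, and C2 is the fluorophenyl carbon bonded to N5. At the saddle point, where C4 of molecule A meets N5, H4···C2 is down to 2.34 Å. C7-C8 of molecule A is 1.48 Å at all three points. The angle C6-C7-C8 of molecule A moves from 121° through 122° in the transition state to 121°. A turn about N5-C2 of molecule A comes with the motion. Gas-phase electronic energy is meant, measured from the first minimum. The passage costs a barrier of 16.9 kcal/mol for molecule A. A single starting conformer stands behind each barrier. Counted from the start, the final form of molecule A is 1.6 kcal/mol higher. The final form then faces a return barrier of molecule A of 15.3 kcal/mol. The potential was trained to match ωB97M-V with def2-TZVPD.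

Turn now to molecule B. Around N17-C16 of molecule B, C20 bears an aryl ring, N19 is bare, C18 belongs to a fused ring and C14 bears a hydrogen. Going through the plane brings C20 of molecule B past C14 and N19 past C18. The twist about N17-C16 of molecule B moves from about 50° through 5° at the transition state to about 60°. The torsion C20-N17-C16-C18 of molecule B is 175° at the saddle. C11 is the phenyl carbon bonded to C20, and H14 is the hydrogen on C14. Where C20 of molecule B passes C14, C11···H14 closes to 2.23 Å at the saddle. H13 sits on the carbon bonded to C18. Where N19 of molecule B passes C18, N19···H13 closes to 2.11 Å in the transition structure. At the saddle point N17-C16 of molecule B comes to 1.43 Å; it is 1.42 Å in the form it leaves and 1.42 Å in the form it reaches. The angle N19-N17-C16 of molecule B reads 120° at the transition state, against 120° in the form it leaves and 121° in the form it reaches. A turn about C20-C11 of molecule B comes with the motion. The passage here costs a barrier of 9.9 kcal/mol for molecule B. The end of molecule B lies 2.8 kcal/mol above the start. From that end the climb is a return barrier of molecule B of 7.1 kcal/mol. Each molecule has one computed transition state here, and others may exist. Set side by side, the two climbs can now be ranked. Molecule A has the higher barrier, 7.0 kcal/mol above that of molecule B.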